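I start with what is drawn. The reactant is `O[NH:3][CH:9]=[CH2:4]`. N3 carries a hydroxyl group and a hydrogen. It is bonded to C9, which holds one hydrogen and is doubly bonded to C4, a terminal methylene end. The product is `O[N@H+:3]1[CH2:4][CH-:9]1`. There N3, C4 and C9 make a three-membered ring, N3 has a formal positive charge and C9 a formal negative one.

Now the bonds. N3-C4 forms. C9-C4 drops to a single bond. Nothing is drawn as breaking.

I note what a forecaster expected from these structures alone. The forecaster reasoned that the nitrogen lone pair is tied up with the double bond and weakened by the hydroxyl group, so that N3 would be a poor nucleophile toward its own alkene. It reasoned that C4 should resist such an attack. The forecaster thought that closing so small a ring would be costly, and that separating charge with no surrounding medium would add to the cost. The forecaster concluded that the transition state should be late, with the ring bond close to made. The forecaster argued that only one bond forms, so the path should run in one stage. The barrier was expected to be very high by the forecaster's own scale.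

Now I walk the path. I fix my conventions: unless something else is named, an energy here is an electronic energy at B3LYP-D3(BJ)/def2-SVP in the gas phase, and a barrier is counted from the minimum at the reactant end of the path. Also, by bond order is meant the Wiberg bond order in the IAO basis, by charge the IAO charge.

I look at the distance between N3 and C4 near the start of the stretch. In the calculation, at 9% of the stretch of the path in which the bonds change the electronic energy at B3LYP-D3(BJ)/def2-SVP in the gas phase is 59.0 kcal/mol above the minimum at the reactant end of the path, with N3-C4 at 1.98 Å (bond order 0.22).

Next I want the top of the profile. Where does it lie, and where does the ring bond stand there? The computed path says that at 60% of that stretch the energy is 80.8 kcal/mol, with N3-C4 at 1.75 Å (bond order 0.65).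

That point is the saddle. The climb comes out as an 80.8 kcal/mol barrier in electronic energy above the minimum at the reactant end of the path at B3LYP-D3(BJ)/def2-SVP in the gas phase. A single-point check on the same geometries yields an 81.9 kcal/mol barrier in electronic energy above the minimum at the reactant end of the path at ωB97M-V/def2-TZVP//B3LYP-D3(BJ)/def2-SVP in the gas phase.

I close the three open questions. The height: the blind forecast of 55.0 kcal/mol for the barrier in electronic energy above the minimum at the reactant end of the path at B3LYP-D3(BJ)/def2-SVP in the gas phase was 25.8 kcal/mol too low. On the place of the saddle along the path, the blind forecast that the transition state would be late holds: judged by how far the bond changes have come, the transition state is late. The forecast that the path would run in one stage holds: the path runs in one stage.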